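`C=C[N:6]=[N+:9]=[N-:3].c1coc([C:5]#[CH:8])c1`

When the group on N6 of the azide changes from member to member, what changes along with the barrier?

N6-C8 and N3-C5 are the two bonds to be made in `C=C[N:6]=[N+:9]=[N-:3].c1coc([C:5]#[CH:8])c1>>C=C[n:6]1[n:9][n:3][c:5](-c2ccco2)[cH:8]1`, the vinyl member, and no bond is drawn as breaking outright. Look at what the new bonds do to the atoms around them. C8-C5 is a triple bond in the alkyne `[CH:8]#[C:5]c1ccco1` and a ring bond in the product. N9-N3 is drawn double in the azide and also stands in the ring of the product. That ring has five atoms: N6, N9, N3, C5 and C8. As drawn, N9 carries a formal positive charge and N3 a formal negative one. The alkyne is the same in all six members. C8 bears a hydrogen, and C5 bears the furan ring.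

What differs is the group on N6, which sits directly on one of the atoms that take up a new bond. The azides fall into two groups as drawn. In the first, the carbon on N6 is unsaturated: it belongs to a double bond in the vinyl member and to a six-membered ring with five fluorines in the pentafluorophenyl member, `[N-:3]=[N+:9]=[N:6]c1c(F)c(F)c(F)c(F)c1F`. In the second, the carbon on N6 is saturated. It bears an oxygen in the methoxymethyl member, `COCN=[N+]=[N-]`, and two methyl groups in the isopropyl member, `CC(C)N=[N+]=[N-]`. It bears one methyl group in the ethyl member, `CCN=[N+]=[N-]`. In the allyl member, `C=CCN=[N+]=[N-]`, a carbon-carbon double bond stands one atom further out.

How high is the climb for each of them? Unless something else is named, barriers are counted from the separated molecules and given in electronic energy, in the gas phase, at ωB97M-V/def2-TZVP//B3LYP-D3(BJ)/def2-SVP. Start with the two unsaturated carbons: the barrier in electronic energy above the separated molecules at ωB97M-V/def2-TZVP//B3LYP-D3(BJ)/def2-SVP in the gas phase for the vinyl member, 19.3 kcal/mol, is higher than that for the pentafluorophenyl member, 17.1 kcal/mol. Turning to two of the saturated carbons, the barrier in electronic energy above the separated molecules at ωB97M-V/def2-TZVP//B3LYP-D3(BJ)/def2-SVP in the gas phase for the methoxymethyl member, 17.8 kcal/mol, and that for the isopropyl member, 18.0 kcal/mol, are about the same. For the remaining pair, the barrier in electronic energy above the separated molecules at ωB97M-V/def2-TZVP//B3LYP-D3(BJ)/def2-SVP in the gas phase for the ethyl member, 18.2 kcal/mol, and that for the allyl member, 17.9 kcal/mol, are about the same. The spread over all six is a range of 2.2 kcal/mol between the lowest and the highest value of the barrier in electronic energy above the separated molecules at ωB97M-V/def2-TZVP//B3LYP-D3(BJ)/def2-SVP in the gas phase in the series.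

Now we can ask about one other quantity at a time, beginning with a length at the transition state. The members line up in rising order of the length of N3-C5 at the transition state: the pentafluorophenyl member, 2.16 Å; the vinyl member, 2.23 Å; the methoxymethyl member, 2.27 Å, and the allyl member, 2.28 Å, and the ethyl member, 2.28 Å, and the isopropyl member, 2.29 Å, about the same. Does the N3-C5 distance at the transition state go along with the barrier here?

Among the six members, in four of the six pairs that differ in both, the lower barrier in electronic energy above the separated molecules at ωB97M-V/def2-TZVP//B3LYP-D3(BJ)/def2-SVP in the gas phase goes with the longer N3-C5 distance at the transition state, in the other two with the shorter: the two do not go one way together.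

The other new distance at the transition state is N6-C8. Compare it with its partner in three members. N6-C8 at the transition state of the pentafluorophenyl member, 2.21 Å, is longer than N3-C5, 2.16 Å. N6-C8 at the transition state of the vinyl member, 2.18 Å, is shorter than N3-C5, 2.23 Å. N6-C8 at the transition state of the isopropyl member, 2.13 Å, is shorter than N3-C5, 2.29 Å.

Lengths aside, one measure of progress remains. By bond order is meant the Wiberg bond order in the IAO basis, at B3LYP-D3(BJ)/def2-SVP. How far has each new bond come on that measure? The transition state is early in all six members. Take the pentafluorophenyl member, with its ring carbon on N6. N6-C8 has made 22% of its change in bond order at the transition state of the pentafluorophenyl member, and N3-C5 has made 23% of its change in bond order. At the transition state of the pentafluorophenyl member, N3-C5 and N6-C8 are about equally far along. Now compare the isopropyl member, with its saturated carbon on N6. N6-C8 has made 23% of its change in bond order at the transition state of the isopropyl member, and N3-C5 has made 19% of its change in bond order. At the transition state of the isopropyl member, N6-C8 and N3-C5 are about equally far along.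

The final quantity belongs to the whole reaction, from the two separate molecules to the finished ring. Of the two unsaturated carbons, the one in the double bond comes with a reaction energy of -74.3 kcal/mol in electronic energy between the separate, relaxed molecules of the two sides at ωB97M-V/def2-TZVP//B3LYP-D3(BJ)/def2-SVP in the gas phase for the vinyl member. The ring carbon comes with a reaction energy of -72.2 kcal/mol in electronic energy between the separate, relaxed molecules of the two sides at ωB97M-V/def2-TZVP//B3LYP-D3(BJ)/def2-SVP in the gas phase for the pentafluorophenyl member. Among the saturated carbons, the one bearing oxygen has a reaction energy of -76.3 kcal/mol in electronic energy between the separate, relaxed molecules of the two sides at ωB97M-V/def2-TZVP//B3LYP-D3(BJ)/def2-SVP in the gas phase for the methoxymethyl member. The carbon with two methyl groups has a reaction energy of -76.9 kcal/mol in electronic energy between the separate, relaxed molecules of the two sides at ωB97M-V/def2-TZVP//B3LYP-D3(BJ)/def2-SVP in the gas phase for the isopropyl member. The carbon with one methyl group shows a reaction energy of -77.4 kcal/mol in electronic energy between the separate, relaxed molecules of the two sides at ωB97M-V/def2-TZVP//B3LYP-D3(BJ)/def2-SVP in the gas phase for the ethyl member. The remaining azide shows a reaction energy of -77.0 kcal/mol in electronic energy between the separate, relaxed molecules of the two sides at ωB97M-V/def2-TZVP//B3LYP-D3(BJ)/def2-SVP in the gas phase for the allyl member. Does the reaction energy go along with the barrier here?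

Among the six members, in four of the six pairs that differ in both, the lower barrier in electronic energy above the separated molecules at ωB97M-V/def2-TZVP//B3LYP-D3(BJ)/def2-SVP in the gas phase goes with the lower reaction energy between the separate, relaxed molecules of the two sides, in the other two with the higher: the two do not go one way together.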